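The bonds to be made and broken can be read off the labelled reaction `CC[C:1]1=[CH:8][C@@H:6](C)[C:4](=[O:7])[CH2:9]1>>CC[C:1](/[CH:8]=[CH:6]\C)=[CH2:9].[C-:4]#[O+:7]`. As drawn, from left to right, this step is a cheletropic loss of carbon monoxide from a cyclic ketone to a diene. The reactant `CC[C:1]1=[CH:8][C@@H:6](C)[C:4](=[O:7])[CH2:9]1` is a cyclic ketone with a five-membered ring and one ring double bond. Its carbonyl carbon C4 is held in the ring by two bonds, C6-C4 and C9-C4, and both break in the same step. The product side has two molecules, the open-chain diene `[CH2:9]=[C:1](/[CH:8]=[CH:6]\C)CC` and carbon monoxide `[C-:4]#[O+:7]`. C4 and O7 make up the carbon monoxide, where C4-O7 is drawn as a triple bond with a formal charge on each atom. In the diene, C6-C8 rises to a double bond and C1-C9 rises to a double bond, while C8-C1 drops to a single bond. C1 carries the ethyl group and C6 the methyl group. C6 is a stereocentre in the reactant; on the product side that stereocentre is gone, and the C6-C8 double bond is drawn with the methyl group cis to C1. C9 is a ring methylene in the reactant and a methylene end in the diene. The geometries, the harmonic frequencies and the energies all come from one level, B3LYP-D3(BJ)/def2-SVP in the gas phase; both reaction energies are differences between the separate, relaxed molecules of the two sides, product side less reactant side; in this class one molecule becomes two; each species counts as an ideal gas at 1 atm, 298.15 K. In electronic energy the reaction energy is 32.2 kcal/mol, in free energy 17.1 kcal/mol: this step's correction comes to -15.1 kcal/mol. By itself the entropy term is -12.5 kcal/mol: each of the two products has translation and rotation of its own, where the one reactant had a single share; the rest of the correction, -2.6 kcal/mol, is zero-point energy and thermal enthalpy. For the 8,144 computed steps of whatever class in which one molecule becomes two, the largest with 24 non-hydrogen atoms, the middle one of the corrections is -15.1 kcal/mol; four in five stay between -17.1 kcal/mol and -13.3 kcal/mol; for a similar step of a class not counted here: take 15.1 kcal/mol off its electronic reaction energy; margin 2.0 kcal/mol. The margin is too narrow for some kinds of splitting, though, which take off about 18 kcal/mol. The 454 steps counted for this class have their median correction at -14.8 kcal/mol, and four in five of the corrections lie between -15.3 kcal/mol and -14.1 kcal/mol; this step lies inside that range. The reaction energy in free energy of a further step of this class is estimated by its electronic reaction energy less 14.8 kcal/mol, the margin being 0.7 kcal/mol (how far that range reaches from its median); neither margin says how accurate a reaction energy is at this level: each measures the spread of the correction. For this step the coarser estimate, 17.1 kcal/mol, meets the computed value to the tenth. By the class's rule the estimate is 32.2 kcal/mol less 14.8 kcal/mol, or 17.4 kcal/mol: a gap of 0.3 kcal/mol to the computed 17.1 kcal/mol, inside that rule's margin of 0.7 kcal/mol; of the two the rule by the count of molecules lands nearer. This step's electronic reaction energy is better taken from ωB97M-V/def2-TZVP, which on the same geometries gives +27.2 kcal/mol.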